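`F/[C:3]([CH:4]=[CH2:8])=[CH:2]\CCC/[CH:7]=[CH:1]/F`

Two bonds have to form in this step, C8-C1 and C2-C7, and you can find both in the reaction as drawn: `F/[C:3]([CH:4]=[CH2:8])=[CH:2]\CCC/[CH:7]=[CH:1]/F>>F[C:3]1=[CH:4][CH2:8][C@@H:1](F)[C@@H:7]2CCC[C@H:2]12`. Nothing has to break outright. C8-C4 drops to a single bond, C3-C2 drops to a single bond, C1-C7 drops to a single bond, and C4-C3 rises to a double bond. As drawn, from left to right, this step is an intramolecular Diels-Alder reaction.

Now read the reactant with me. Start at C8, a methylene end, joined by a double bond to C4. C4 is joined to C3, which carries a fluorine, and C3 is joined by a double bond to C2. From C2 a chain of three methylene groups runs to C7, and C7 is joined by a double bond to C1, which carries the second fluorine. So all the reacting atoms belong to one molecule: C8 has to bond to C1, and C2 has to bond to C7. In the product as drawn, a six-membered ring carrying both fluorines shares a bond with a five-membered ring. The one double bond in that product lies between C3 and C4, and C3 keeps its fluorine.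

Before you follow the path, two conventions. The level is B3LYP-D3(BJ)/def2-SVP in the gas phase, the energies are given in electronic energy and a barrier is counted from the minimum at the reactant end of the path, unless something else is named. As for the bonds, by bond order is meant the Wiberg bond order in the IAO basis.

Look at the distances C8-C1 and C2-C7. 26% into the stretch of the path in which the bonds change, the electronic energy at B3LYP-D3(BJ)/def2-SVP in the gas phase stands at 19.2 kcal/mol above the minimum at the reactant end of the path; C8-C1 is 2.39 Å long (bond order 0.17), C2-C7 is 2.43 Å long (0.15).

Where does the transition state lie? The transition state comes at 43% of the stretch of the path in which the bonds change. Its ring fusion is cis.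

How high does it stand? The calculation gives a 22.8 kcal/mol barrier in electronic energy above the minimum at the reactant end of the path at B3LYP-D3(BJ)/def2-SVP in the gas phase, beside a 27.9 kcal/mol barrier in electronic energy above the minimum at the reactant end of the path at ωB97M-V/def2-TZVP//B3LYP-D3(BJ)/def2-SVP in the gas phase.

And how far have the two new bonds come at that saddle point? At the transition state the two forming bonds stand, on average, at 36% of their change in bond order; under 40% counts as early and over 60% as late, so it is early; the per cent of the stretch measures something else, the place on the way. Along the path the bonds change in one stage.

Now return to C8-C1 and C2-C7. 73% into the stretch of the path in which the bonds change, the electronic energy at B3LYP-D3(BJ)/def2-SVP in the gas phase stands at 5.0 kcal/mol above the minimum at the reactant end of the path; C8-C1 is 1.84 Å long (bond order 0.82), C2-C7 is 2.01 Å long (0.74). The point at 73% of that stretch is not the path's end: its energy stands 45.4 kcal/mol above the minimum at the product end of the path. The step has a reaction energy of -40.4 kcal/mol in electronic energy between the minima at the two ends of the path at B3LYP-D3(BJ)/def2-SVP in the gas phase.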